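What can be trusted before any energy is known? Only the drawing. The ethyl member is drawn as `CC[N+:1](=[CH2:3])[O-:7].C[C:2](C)=[CH:5]C(F)F>>CC[N:1]1[CH2:3][C@@H:5](C(F)F)[C:2](C)(C)[O:7]1`. The cyclopropyl member is drawn as `C1CC1[N+:1](=[CH2:3])[O-:7].C[C:2](C)=[CH:5]C(F)F>>C[C:2]1(C)[O:7][N:1](C2CC2)[CH2:3][C@@H:5]1C(F)F`. On C5 sits a difluoromethyl group and on C2 sit two methyl groups, the same in both members. C3 is a methylene end, and both C3 and O7 are bonded to N1. C3-C5 forms, O7-C2 forms, and a ring of five atoms closes; C3-N1 and C5-C2 drop to single bonds. One group differs between the two drawings: the ethyl or cyclopropyl group on N1. N1 forms neither new bond, and it stands next to C3 and O7, the two atoms of the dipole that do.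

What should that group do to the barrier? The forecaster reasoned that its influence could only be indirect, through the state of the dipole and through contact in the transition state. The forecaster thought that cyclopropyl would donate slightly more than ethyl, and that this would buy little against this alkene. It reasoned that conjugation of the ring with the dipole would steady the reactant, and that this gain would be lost on the way to the transition state. The forecaster expected these two effects to cancel largely. It judged that the two groups would take up similar space. The forecaster concluded that the two barriers would lie very close together.

The level is ωB97M-V/def2-TZVP//B3LYP-D3(BJ)/def2-SVP in the gas phase, the energies are given in electronic energy and a barrier is counted from the separated molecules, unless something else is named. Each member's transition state is the exo one; the endo paths are not compared here. The blind forecast that the two barriers would come out about the same does not hold: the barrier in electronic energy above the separated molecules at ωB97M-V/def2-TZVP//B3LYP-D3(BJ)/def2-SVP in the gas phase for the ethyl member, 11.1 kcal/mol, is lower than that for the cyclopropyl member, 13.1 kcal/mol. On the size of the gap, the blind forecast of 0.6 kcal/mol for the gap between the two barriers in electronic energy above the separated molecules at ωB97M-V/def2-TZVP//B3LYP-D3(BJ)/def2-SVP in the gas phase came out 1.4 kcal/mol too small. Read from one member to the other, the barrier in electronic energy above the separated molecules at ωB97M-V/def2-TZVP//B3LYP-D3(BJ)/def2-SVP in the gas phase of the cyclopropyl member lies 2.0 kcal/mol above that of the ethyl member.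

What has to be known next is how each transition state stands. Before any bond is followed, the terms need fixing: the bond orders are of Wiberg's kind, in the IAO basis and the charges are IAO charges, at B3LYP-D3(BJ)/def2-SVP. The two bonds to ask about are C3-C5, at the end of the dipole that carries the methylene, and O7-C2. Is one new bond further along in the ethyl member? At the transition state of the ethyl member, C3-C5 and O7-C2 are about equally far along. And in the cyclopropyl member? C3-C5 and O7-C2 are about equally far along at the transition state of the cyclopropyl member. On the place along the path, the transition state is early in both members. What about the reacting atoms and the progress of each bond, member against member? Set side by side, the two members are about the same in the share of its change in bond order that C3-C5 has made, the share of its change in bond order that O7-C2 has made, the charge on C3, the charge on O7, the charge on C5 and the charge on C2, all at the transition state.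

Where does the step end? The reaction energy in electronic energy between the separate, relaxed molecules of the two sides at ωB97M-V/def2-TZVP//B3LYP-D3(BJ)/def2-SVP in the gas phase for the cyclopropyl member, -38.8 kcal/mol, is lower than that for the ethyl member, -36.8 kcal/mol. And how do the two barriers read at the level used for the geometries? The barrier in electronic energy above the separated molecules at B3LYP-D3(BJ)/def2-SVP in the gas phase for the ethyl member, 5.5 kcal/mol, is lower than that for the cyclopropyl member, 8.0 kcal/mol.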